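`C=C/[CH:9]=[N+:2](\C)[CH2-:3].CO[C:1]#[CH:4]`

C9-C1 and C3-C4 have to be made, and C9-N2 and C1-C4 each have to give up one bond of a multiple bond, all in `C=C/[CH:9]=[N+:2](\C)[CH2-:3].CO[C:1]#[CH:4]>>C=C[C@H:9]1[N:2](C)[CH2:3][CH:4]=[C:1]1OC`. As drawn, from left to right, this step is a 1,3-dipolar cycloaddition of an azomethine ylide to an alkyne.

On the left, the ylide is a chain of three atoms, C9, N2 and C3. C9 is a carbon with one hydrogen and a vinyl group, double-bonded to N2. N2 carries a methyl group and the formal positive charge. C3 is a methylene end, singly bonded to N2, with the formal negative charge. The partner is methoxyacetylene: C1 bears the methoxy group through oxygen, C4 bears one hydrogen, and a triple bond joins them. On the right stands one neutral molecule, a five-membered ring with the atoms N2, C3, C4, C1 and C9 in that order. The new C9-C1 bond joins the vinyl-bearing carbon to the methoxy-bearing alkyne carbon; the new C3-C4 bond joins the methylene end to the hydrogen-bearing alkyne carbon. C9-N2 drops to a single bond, and N2 is a neutral amine nitrogen. C1-C4 is a double bond in the ring, with the methoxy group on C1, an enol ether. C9 is a stereocentre on the right, drawn as one enantiomer.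

The energies are electronic, in the gas phase; the geometries come from B3LYP-D3(BJ)/def2-SVP and stay the same at both levels; reaction energies are differences between the separate, relaxed molecules of the two sides. This step's reaction energy is -80.8 kcal/mol at B3LYP/def2-SVP and -87.7 kcal/mol at B3LYP-D3(BJ)/def2-SVP, a shift of -6.9 kcal/mol. Among the 482 steps counted for this class, the same change of level shifts the reaction energy by -7.4 kcal/mol in the median, by -9.2 kcal/mol to -6.0 kcal/mol in eight of ten; among those counted, this step lies inside that span. For a further step in this class, its reaction energy at B3LYP/def2-SVP less 7.4 kcal/mol stands for the one at B3LYP-D3(BJ)/def2-SVP, usually to within 1.8 kcal/mol, that span's farthest reach from its median; that margin is on the change of level alone. On this step: -80.8 kcal/mol less 7.4 kcal/mol gives -88.2 kcal/mol, against -87.7 kcal/mol at B3LYP-D3(BJ)/def2-SVP, a gap of 0.5 kcal/mol, inside the margin.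

How often such an estimate holds was counted on some computed cases of the class; for further cases it may hold less often.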